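Here is my step: `c1ccc(cc1)-n1nc(cn1)/[CH:7]=[N:4]\c1ccc(F)cc1.C1[N:1]([C@@H](CC1)[C:5]([OH:8])=O)[C:6]1CCOC[CH:3]=1>>[C:6]1(=[N+:1]2\CCC[C@H]2[C:5](=O)[O-:8])/CCOC[C@H:3]1[C@@H:7]([NH:4]c1ccc(F)cc1)c1cnn(-c2ccccc2)n1`.

Two bonds form: C7-C3 and N4-H8. One bond breaks: H8-O8. The change drawn is an addition of a proline enamine to an imine.

I list the drawn changes around them. C6-C3 becomes a single bond. N1-C6 turns into a double bond. N4-C7 turns into a single bond. In the reactant H8 sits on O8; in the product it sits on N4. In the product N1 carries a formal plus charge and O8 a formal minus charge.

Now the groups. N4 carries a fluorophenyl ring. C7 carries one hydrogen and a nitrogen ring with a phenyl group on it. That nitrogen ring has five atoms, three of them nitrogen. In the other molecule, N1 belongs to the proline ring. C5 stands on the ring carbon next to N1, and O8 belongs to that acid group. C6 and C3 are neighbours in the ring that holds an oxygen. That ring has six atoms.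

I have my questions. How long is C7-C3 in the transition state? Where does H8 stand between O8 and N4?

The transition state shows 2.27 Å for C7-C3 and 1.18 Å for N4-H8 and 1.30 Å for H8-O8 at the transition state. For scale I set beside them H8-O8 at 0.99 Å at the path's reactant end, C7-C3 at 1.57 Å at the end of the path and N4-H8 at 1.02 Å at the product end of the path.

I want bond orders now, and the bond orders are of Wiberg's kind, taken from GFN2-xTB. How far has each bond changed? For the two bonds that form I read a C7-C3 bond order of 0.28 at the transition state and an N4-H8 bond order of 0.54. The bond that breaks shows an H8-O8 bond order of 0.33. Around C6 I read a C6-C3 bond order of 1.45 and an N1-C6 bond order of 1.31. The imine side gives an N4-C7 bond order of 1.49, and the acid group gives an O8-C5 bond order of 1.33.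

Next, what is the barrier? The neural network potential OrbMol v2 yielded energies and structures. For the energies, gas-phase free energy (low modes after Grimme, 298 K, 1 atm) is meant, measured from the isolated molecules, except where stated. The computation finds a barrier of 19.4 kcal/mol. The barrier belongs to one starting conformer.

And the product side? It comes with a 3.0 kcal/mol reaction energy, between the separate, relaxed molecules of both sides. The potential approximates ωB97M-V with def2-TZVPD. A shift fitted to DFT on like steps lowered the energy of the saddle point by three tenths of a kcal/mol.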